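`Fc1ccccc1[C:3]#[N+:5][S-:2].COC[C:6]#[CH:8]`

Two bonds have to be made here: C3-C8 forms between the aryl-bearing carbon of one molecule and the terminal alkyne carbon of the other, and S2-C6 forms between the sulfur of the first and the inner alkyne carbon. No bond breaks outright. C3-N5 and C8-C6, each drawn as a triple bond in its starting molecule, stay in place and end up as bonds of a ring.

One molecule, `Fc1ccccc1[C:3]#[N+:5][S-:2]`, is a chain of three reacting atoms in a row: C3, N5 and S2. S2 stands at the end and carries the formal negative charge. N5 stands in the middle, carries the formal positive charge and is triple-bonded to C3. C3 carries a phenyl ring, and that ring has a fluorine on the carbon next to the point of attachment. S2 and N5 carry no substituent.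

The other molecule, `COC[C:6]#[CH:8]`, is a terminal alkyne. C8 carries a single hydrogen. C6 carries a methoxymethyl group: a methylene joined through an oxygen to a methyl group.

The product, `COCc1cc(-c2ccccc2F)ns1`, is an isothiazole, a five-membered ring of one sulfur, one nitrogen and three carbons. Going round it in the labelled form, `COC[c:6]1[s:2][n:5][c:3](-c2ccccc2F)[cH:8]1`, the ring runs S2, N5, C3, C8, C6 and back to S2. The fluorophenyl group stays on C3, the ring carbon beside N5. C8 keeps its hydrogen and stands between C3 and C6. The methoxymethyl group stays on C6, the ring carbon beside S2. The two substituents thus sit on the ring carbons to either side of C8. Every atom of both molecules ends up in this one product.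

As drawn, this reaction is a 1,3-dipolar cycloaddition of a nitrile sulfide to an alkyne; a card of that class is counted over 41 such reactions that we have computed ourselves, each with a path that joins its two ends; all of them are computed here along the path that bonds the substituted carbon of the alkyne to the sulfur end of the dipole, and pair a nitrile sulfide with a terminal alkyne; of this reaction the same holds, and the card was counted without it. Energies are electronic energies at ωB97M-V/def2-TZVP//B3LYP-D3(BJ)/def2-SVP in the gas phase; a barrier counts from the separated molecules. The card's median barrier, 8.4 kcal/mol, serves as the estimate for this reaction; eight of ten of the card's barriers lie between 5.6 kcal/mol and 11.5 kcal/mol. Tried on its own members, each left out in turn, the median of the others misses the calculated barrier by 1.9 kcal/mol on the mean; 44% of these estimates lie within two kcal/mol. This reaction's calculated barrier is 9.1 kcal/mol. This barrier lies inside the span in which eight of ten of the card's barriers lie. The estimate is 0.7 kcal/mol too low; this miss is smaller than the card's mean error, 1.9 kcal/mol. At the saddle point, for C3-C8 the card's middle eight tenths run from 2.16 Å to 2.36 Å; the median of all, 2.24 Å, is the estimate; the calculated length, 2.26 Å, lies 0.02 Å from it; for S2-C6 the card's middle eight tenths run from 2.71 Å to 3.32 Å; the median of all, 2.85 Å, is the estimate; the calculated length, 2.78 Å, lies 0.07 Å from it. S2-C6 is the longer of the two forming bonds in the card's estimate and in the calculation alike. The saddle point is early, judged by how far the bond changes have come.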